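How high is the barrier when a hydrogen walks from carbon onto palladium in this cation? Here is the step: `[Pd+:5]<-1(<-[P:2](CCC[P:6]1(c1ccccc1)c1ccccc1)(c1ccccc1)c1ccccc1)[C@@H:4]([CH2:1]c1cccc(Cl)c1N(C)c1cc2cccnc2cc1)C(OC)=O>>[PdH+:5]<-1<-2(<-[CH:1](c3cccc(c3N(C)c3ccc4ncccc4c3)Cl)=[CH:4]1C(OC)=O)<-[P:2](c1ccccc1)(c1ccccc1)CCC[P:6]2(c1ccccc1)c1ccccc1`

What happens here is the loss of a beta hydrogen from a cationic palladium alkyl to the metal. On the organic fragment, C4 bears a methyl ester and C1 bears an aryl ring. That ring carries a chlorine and an amine on neighbouring carbons, the amine carbon sits next to the carbon bonded to C1, and the nitrogen also holds a methyl and a quinoline. A neural network potential named OrbMol v2 gave energies and structures. My notes on the metal start with the chelate. In the starting complex Pd5 carries bis(diphenylphosphino)propane. The chelate ring runs through Pd5, P2, P6 and the chain between them, and both phosphorus atoms stay on Pd5 through the step. By the drawing, Pd5-H1 forms, and C1-H1 breaks; C1 joins Pd5 as part of the bound alkene.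

The drawing leaves me with some questions. Where is H1 before it leaves? At the start H1 and C1 are held by Pd5 in an agostic contact that is not drawn. Which atoms face each other across the metal? On Pd5, C4 lies opposite P6 at the start and the former H1 opposite P2 at the end; rearranged forms were left out. How does the alkene come out? The bound alkene ends with its two groups on opposite sides of the double bond.

Now the shape, starting with the atom in motion. How far has H1 travelled at the saddle? C1-H1 goes from 1.21 Å in the reactant form to 1.71 Å in the transition structure. Pd5-H1 moves from 1.59 Å in the transition structure to 1.57 Å in the product form. Next come the carbons around the metal. Pd5-C1 goes from 2.31 Å in the reactant form to 2.28 Å at the saddle point. Pd5-C4 runs from 2.05 Å in the reactant form to 2.16 Å in the transition state and to 2.28 Å in the product form. C4-C1 measures 1.41 Å in the transition structure, against 1.49 Å in the reactant form and 1.37 Å in the product form. The chelate has its own story. Pd5-P2 is 2.33 Å at the transition state, against 2.26 Å in the reactant form and 2.36 Å in the product form. At the transition state Pd5-P6 comes to 2.28 Å; it is 2.34 Å in the reactant form and 2.24 Å in the product form. The angle C4-Pd5-P2 passes from 100° through 96° in the transition structure to 90°.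

Then the energies, and first where they come from. OrbMol v2 aims to copy ωB97M-V/def2-TZVPD, and a small network taught at this level on like steps corrected the electronic energies. The complex carries a single positive charge overall, with no counterion. The measure is gas-phase electronic energy, from the first minimum. The path crosses a saddle point 5.0 kcal/mol above the start. The barrier rests on one starting conformer. The step ends 3.0 kcal/mol above its start. Zero-point energy is missing from the electronic energies, and a hydrogen moves in this step. In one direction, forward or back, the barrier is near the error of the method.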